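`O=C(N(c1[c:8]c(NC(c2c3ncnc(c3ccc2)N)=O)c(C)cc1F)C[CH:7]=[CH2:9])NCCC(C)(C)C`

A: The bonds to settle are C7-C8 and C9-C7, in the reaction as drawn: `O=C(N(c1[c:8]c(NC(c2c3ncnc(c3ccc2)N)=O)c(C)cc1F)C[CH:7]=[CH2:9])NCCC(C)(C)C>>c12c(cc(C)c([c:8]1[C@H:7](CN2C(=O)NCCC(C)(C)C)[CH2:9])NC(=O)c1cccc2c(N)ncnc21)F`. C7-C8 forms, and C9-C7 falls to a single bond.

B: Does anything break?

A: The drawing marks no broken bond. What happens here is an attack of an aryl radical on an allyl group that closes a five-membered ring.

B: What sits around the reacting atoms?

A: C8 carries no hydrogen and has the unpaired electron as drawn. One neighbour of C8 on the ring bears the nitrogen with the allyl group, and the other bears the amide nitrogen. C7 holds one hydrogen and is bonded to C9 and to the methylene group on that allyl nitrogen. C9 is the terminal methylene.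

B: So the new ring runs through C8, C7, that methylene, the nitrogen and the ring carbon next to C8? How close do C7 and C8 come at the transition state, and what has happened to C9-C7 there?

A: The computed saddle point has C7-C8 measuring 2.32 Å in the transition state and C9-C7 at 1.34 Å at the saddle.

B: What do the two sides of the step show for comparison?

A: The reactant has C9-C7 measuring 1.32 Å in the path's first minimum. The product has C7-C8 measuring 1.52 Å at the end of the path, beside C9-C7 measuring 1.48 Å at the path's end.

B: How high is the climb?

A: The source of both energies and geometries is a neural network potential named OrbMol v2. For the energies, barriers start from the starting minimum, in gas-phase electronic energy. The computation finds a barrier that comes to 6.6 kcal/mol. The barrier comes from a single initial conformer.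

B: And where does the step finish?

A: The step comes out with a reaction energy of -29.9 kcal/mol between the path's two minima. The potential approximates ωB97M-V in def2-TZVPD.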